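`O=[C:6]1[CH2:7][C@:9](c2ccccc2)(c2ccccc2Cl)[O:5]1`

Two bonds have to break, C7-C6 and C9-O5, and you can find both in the reaction as drawn: `O=[C:6]1[CH2:7][C@:9](c2ccccc2)(c2ccccc2Cl)[O:5]1>>O=[C:6]=[O:5].Clc1ccccc1[C:9](c1ccccc1)=[CH2:7]`. The step drawn here, read from left to right, is a loss of carbon dioxide from a beta-lactone ([2+2] cycloreversion to an alkene). What is the reactant? It is a four-membered ring of one oxygen and three carbons. Going round it, O5 is bonded to C6 and to C9, and C7 links C6 to C9. C6 is a carbonyl carbon: beside its ring bonds to O5 and C7, it carries a double bond to an oxygen outside the ring. C7 is a methylene carbon with two hydrogens. What sits on C9? You find two aryl groups there: a phenyl group and a chlorophenyl group with its chlorine ortho to the point of attachment. With O5 and C7, these give C9 four different partners, and the drawing fixes it as a stereocentre. Now the products. Where does C6 end up? It stands between its two oxygens in carbon dioxide, and O5-C6 rises to a double bond. And C7 and C9? They make up the alkene, where C7-C9 rises to a double bond, with a methylene end at C7 and both aryl groups on C9. As drawn, that alkene has no stereocentre. The level is B3LYP-D3(BJ)/def2-SVP throughout, and the kind of energy is electronic; every barrier is taken from the reactant at its lowest located minimum; every structure stays as optimised in the gas phase; a solvent model changes the energy alone. This step's barrier is 30.9 kcal/mol in the gas phase and 23.5 kcal/mol in a conductor-like polarizable continuum model of acetonitrile: the change of medium shifts the barrier by -7.4 kcal/mol. Across the 172 steps counted in this class, the median of the shifts is -4.1 kcal/mol, and -6.8 kcal/mol to -0.6 kcal/mol is the span of eight in ten; this step belongs to those counted and lies below that span. Should a further step of the class come up, take 4.1 kcal/mol off its barrier in the gas phase to estimate the one in the conductor-like model of acetonitrile, plus or minus 3.5 kcal/mol (so far does the span reach from its median); the margin speaks of the shift alone and leaves open whether the continuum model is right; with 3.5 kcal/mol of margin on 4.1 kcal/mol, eight cases of ten share the sign of the shift, while its size runs from -6.8 kcal/mol to -0.6 kcal/mol. This step's barrier by the rule is 30.9 kcal/mol less 4.1 kcal/mol, which is 26.8 kcal/mol, beside 23.5 kcal/mol computed in the conductor-like model of acetonitrile, and that leaves 3.3 kcal/mol, inside the margin; had nothing been taken off, 7.4 kcal/mol would lie between the two; a step past the span's end nearer the median may still be inside the margin, which goes by the longer side. On the same geometries the more reliable ωB97M-V/def2-TZVP gives this step a gas-phase barrier of 38.3 kcal/mol.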